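The five-membered ring of `CO[c:7]1o[cH:5][cH:9][cH:3]1` carries a methoxy group on C7, beside the ring oxygen, while C5, on the other side of that oxygen, carries a hydrogen. In `FC(F)C[CH:1]=[O:4]`, the aldehyde carbon C1 is double-bonded to O4 and carries a hydrogen and a methylene group that leads to a difluoromethyl end. The product as drawn is `CO[C@:7]12O[C@H:5]([CH:9]=[CH:3]1)[C@H:1](CC(F)F)[O:4]2`. In it, C7 holds the methoxy group and two ring oxygens, one of them O4, and C1 is bonded to C5, to O4 and to the chain.

Two bonds form, C5-C1 and C7-O4. The bond C1-O4 drops to a single bond, as do C5-C9 and C3-C7, and C9-C3 rises to a double bond. The step drawn here, read from left to right, is a hetero-Diels-Alder reaction of a diene with a heterodienophile. The optimised transition state is endo, and its reacting atoms form a ring of six atoms.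

How high is the barrier of this step? What happens to that number when the level of theory changes on fixed geometries? And where does the step end on the energy scale?

Here the level is ωB97M-V/def2-TZVP//B3LYP-D3(BJ)/def2-SVP in the gas phase, energies are told in electronic energy and a barrier is measured from the separated molecules, save where something else is named. The saddle point of the step stands for a barrier of 12.7 kcal/mol at ωB97M-V/def2-TZVP//B3LYP-D3(BJ)/def2-SVP in the gas phase, in electronic energy, above the separated molecules.

The same structures can then be passed through the other levels. Level after level on the same structures (the saddle point and the minima on both sides, from B3LYP-D3(BJ)/def2-SVP), the barrier in electronic energy above the separated molecules in the gas phase reads 10.4 kcal/mol at B3LYP-D3(BJ)/def2-SVP, 14.4 kcal/mol at M06-2X/def2-TZVP, 7.4 kcal/mol at PBE0-D3(BJ)/def2-SVP and 12.7 kcal/mol at ωB97M-V/def2-TZVP.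

Each of two levels can also be set against the level of the geometries. For the first of them, in electronic energy in the gas phase, the change from B3LYP-D3(BJ)/def2-SVP to M06-2X/def2-TZVP//B3LYP-D3(BJ)/def2-SVP raises the barrier, counted from the separated molecules, by 4.0 kcal/mol. For the second, in electronic energy in the gas phase, the change from B3LYP-D3(BJ)/def2-SVP to PBE0-D3(BJ)/def2-SVP//B3LYP-D3(BJ)/def2-SVP lowers the barrier, counted from the separated molecules, by 3.0 kcal/mol.

There remains the end of the path, at the product drawn above. The step has a 5.2 kcal/mol reaction energy at B3LYP-D3(BJ)/def2-SVP in the gas phase, in electronic energy, between the minima at the two ends of the path. The calculation also arrives at a -2.1 kcal/mol reaction energy at ωB97M-V/def2-TZVP//B3LYP-D3(BJ)/def2-SVP in the gas phase, in electronic energy, between the minima at the two ends of the path.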